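`C[C:7](=[O:9])[O:1][C@@H:2](c1ccco1)[CH2:4]C=O`

Let us start with the ring of six atoms in which the bonds change: H4, C4, C2, O1, C7 and O9. The reaction as drawn is `C[C:7](=[O:9])[O:1][C@@H:2](c1ccco1)[CH2:4]C=O>>C[C:7]([OH:9])=[O:1].O=C/[CH:4]=[CH:2]\c1ccco1`.

As drawn, from left to right, this step is an ester pyrolysis (syn elimination of an acid from a carboxylic or carbonic ester).

Let us read the drawing slowly. C2 carries O1 and the five-membered ring with its own oxygen. C4 carries H4 and the aldehyde group. O9 is the carbonyl oxygen on C7. In this one step H4-C4 breaks, C2-O1 breaks and H4-O9 forms. Around the ring, C4-C2 rises to a double bond, O1-C7 rises to a double bond and C7-O9 drops to a single bond. The five-membered ring and the aldehyde group stay as drawn. The calculation has this transition state s-trans: the non-reacting carbonyl group on C4 has its oxygen on the side of its bond to C4 away from the forming double bond C4-C2.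

Now to the board's real question. How high is this saddle point, and what do we mean when we write one number for it? From which minimum do we count? What happens to the number when the geometries stay and the method of the single-point energy changes?

We need a convention before we write anything down: unless something else is named, barriers are counted from the reactant at its lowest located minimum and given in electronic energy, in the gas phase, at ωB97M-V/def2-TZVP//B3LYP-D3(BJ)/def2-SVP. On that count, the calculation gives a barrier of 44.8 kcal/mol in electronic energy above the reactant at its lowest located minimum at ωB97M-V/def2-TZVP//B3LYP-D3(BJ)/def2-SVP in the gas phase.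

The path also has a minimum at its reactant end, and we can take that as a starting point of its own. Counted from there, the same saddle point carries a barrier of 39.2 kcal/mol in electronic energy above the minimum at the reactant end of the path at ωB97M-V/def2-TZVP//B3LYP-D3(BJ)/def2-SVP in the gas phase.

Next we hold the structures still and look across the methods. The barrier in electronic energy above the reactant at its lowest located minimum in the gas phase, always with the saddle point and the minima on both sides as optimised at B3LYP-D3(BJ)/def2-SVP, comes to 36.8 kcal/mol at B3LYP-D3(BJ)/def2-SVP, 46.7 kcal/mol at M06-2X/6-311+G(d,p), 49.8 kcal/mol at M06-2X/6-31G(d) and 44.8 kcal/mol at ωB97M-V/def2-TZVP.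

Let us take the method of the geometries as our yardstick. With B3LYP-D3(BJ)/def2-SVP as the reference, M06-2X/6-311+G(d,p)//B3LYP-D3(BJ)/def2-SVP gives a barrier, counted from the reactant at its lowest located minimum, that is 9.9 kcal/mol higher, in electronic energy in the gas phase. Beside that entry on the board goes a second one: with B3LYP-D3(BJ)/def2-SVP as the reference, M06-2X/6-31G(d)//B3LYP-D3(BJ)/def2-SVP gives a barrier, counted from the reactant at its lowest located minimum, that is 13.0 kcal/mol higher, in electronic energy in the gas phase.

Where does the step lead? Two molecules leave it, `CC(=O)O` and `O=C/C=C\c1ccco1`.

The path ends with a 2.3 kcal/mol reaction energy in electronic energy between the minima at the two ends of the path at ωB97M-V/def2-TZVP//B3LYP-D3(BJ)/def2-SVP in the gas phase.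

We also have a -1.2 kcal/mol reaction energy in electronic energy between the minima at the two ends of the path at B3LYP-D3(BJ)/def2-SVP in the gas phase.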